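In the reactant `C/[C:8]([NH:1][CH3:7])=[NH+:6]/[CH2-:2]` the central carbon C8 carries a methyl group and two nitrogens. N1 is an amino nitrogen that bears one hydrogen and the methyl carbon C7. N6 is drawn with a positive formal charge and a double bond to C8, and it holds the methylene carbon C2, drawn with a negative formal charge.

Which bonds have to change? In the product `[H]/[N:1]=[C:8](\C)[NH:6][CH2:2][CH3:7]` the methyl carbon sits on C2 as part of an ethyl group. C2-C7 forms and C7-N1 breaks. Both formal charges are gone in the product. The reacting atoms C7, N1, C8, N6 and C2 make up a ring of five atoms at the transition state.

What would one expect from the structures alone? The forecaster reasoned that a methyl transfer of substitution type should want C2, C7 and N1 in a line. It argued that a five-membered ring could not offer this, so the methyl group would have to shift from the front side. The forecaster concluded that the barrier should be high in spite of a strong driving force. It expected long partial bonds on both sides of C7. The forecaster thought that C7-N1 would have to stretch before C2 could engage, so the cleavage should be further along than the new bond at the saddle point.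

Bond orders (Wiberg, IAO basis) and IAO charges are ours, at B3LYP-D3(BJ)/def2-SVP on the geometries of the RGD1 data set. The saddle point and the energies are that set's own: electronic energies at B3LYP-D3/TZVP in the gas phase, each side as the set optimised it. The set assigned the saddle point to this reaction with a trained classifier, and it reports no path followed from it at a DFT level.

How long are the two partial bonds? The optimised saddle point shows lengths of 2.54 Å for C2-C7 and 2.11 Å for C7-N1 at the transition state. On the forming bond, the forecast of 2.35 Å for C2-C7 is 0.19 Å shorter than the calculated value. The forecast of 2.10 Å for C7-N1 is 0.01 Å shorter than the calculated value and counts as a hit.

How far has each bond come? By bond order, C2-C7 has made 44% of its change in bond order, and C7-N1 has made 54% of its change in bond order. As to the comparison of the two, the blind forecast that C7-N1 would be further along than C2-C7 at the transition state has the numbers leaning in its favour: they put C7-N1 ahead, though not by enough on every measure for a firm call. In the calculation the two forming and breaking bonds have made 49% of their change in bond order on average at the transition state, and this is a central transition state.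

How high is the climb? The calculation finds a barrier of 35.2 kcal/mol above the reactant. For this energy, the blind forecast of 55.0 kcal/mol for the barrier lies 19.8 kcal/mol over the calculated value.

How do the two sides compare? The step comes with a -51.1 kcal/mol reaction energy. The way back faces a reverse barrier of 86.4 kcal/mol above the product.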